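Start with what you can read off the drawing. Here is the ylide, `C/[N+:5]([CH2-:3])=[CH:2]\[C:6](C)=O`: the methylene end C3 and the carbon C2 both sit on the nitrogen N5, N5 carries a methyl group, and C2 carries an acetyl group through C6. Here is one alkyne, `c1ccc([C:8]#[CH:4])nc1`: C4 carries a hydrogen, and C8 carries the 2-pyridyl ring.

What happens when the two meet? The step as drawn is `C/[N+:5]([CH2-:3])=[CH:2]\[C:6](C)=O.c1ccc([C:8]#[CH:4])nc1>>C[N:5]1[CH2:3][CH:4]=[C:8](c2ccccn2)[C@@H:2]1[C:6](C)=O`. Two bonds form, C2-C8 and C3-C4. The product `CC(=O)[C@H]1C(c2ccccn2)=CCN1C` contains a five-membered ring with one nitrogen in it.

What changes from member to member? The group on C8, and nothing else. The ylide stays the same throughout, and C4 keeps its hydrogen in every member. The varied group sits directly on a reacting atom, the alkyne carbon that bonds to C2, and C2 is the atom with the acetyl group.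

How would you sort the five as drawn? Sort them by the atom that joins the group to C8. In three members that atom is carbon: the 2-pyridyl member, the ethyl member `[CH:4]#[C:8]CC` and the trifluoromethyl member `[CH:4]#[C:8]C(F)(F)F`. In the other two it is bromine, in the bromo member `[CH:4]#[C:8]Br`, and sulfur, in the methylthio member `[CH:4]#[C:8]SC`. The 2-pyridyl group also brings a second nitrogen into the molecule, one atom away from C8.

What should decide the order, then? The forecaster reasoned that the ylide would be the donor and the alkyne the acceptor. It reasoned that anything lowering the alkyne's empty orbital would lower the barrier. The forecaster judged that the trifluoromethyl group would be the strongest electron sink and would give the lowest barrier. The 2-pyridyl ring should come next and should both lower the acceptor orbital and spread out what develops at C8. Bromine should come after it with moderate activation through its polarizability. The methylthio group should sit just above bromine since its sulfur lone pair would push electron density into the triple bond. The forecaster expected that the ethyl group would raise the alkyne's empty orbital and would give the highest barrier.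

How high are the barriers in the calculation? One convention comes along with them: unless something else is named, an energy here is an electronic energy at ωB97M-V/def2-TZVP on geometries from B3LYP-D3(BJ)/def2-SVP in the gas phase, and a barrier is counted from the separated molecules. The blind forecast that the barriers would rise in the order the trifluoromethyl member, the 2-pyridyl member, the bromo member, the methylthio member and the ethyl member does not hold: in rising order of the barrier in electronic energy above the separated molecules at ωB97M-V/def2-TZVP//B3LYP-D3(BJ)/def2-SVP in the gas phase: the trifluoromethyl member, -0.8 kcal/mol; the 2-pyridyl member, 0.6 kcal/mol; the methylthio member, 1.7 kcal/mol; the bromo member, 4.0 kcal/mol; the ethyl member, 5.4 kcal/mol. The calculation spreads the series over a range of 6.2 kcal/mol between the lowest and the highest value of the barrier in electronic energy above the separated molecules at ωB97M-V/def2-TZVP//B3LYP-D3(BJ)/def2-SVP in the gas phase in the series.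

Keep those barriers beside you, and you can hold other quantities up against them. Take the reaction energy of each member: in rising order of the reaction energy in electronic energy between the separate, relaxed molecules of the two sides at ωB97M-V/def2-TZVP//B3LYP-D3(BJ)/def2-SVP in the gas phase: the trifluoromethyl member, -81.9 kcal/mol, and the bromo member, -81.7 kcal/mol, about the same; the 2-pyridyl member, -79.1 kcal/mol; the methylthio member, -76.9 kcal/mol; the ethyl member, -75.4 kcal/mol. Does the reaction energy go along with the barrier here? Among the five members, in seven of the nine pairs that differ in both, the lower barrier in electronic energy above the separated molecules at ωB97M-V/def2-TZVP//B3LYP-D3(BJ)/def2-SVP in the gas phase goes with the lower reaction energy between the separate, relaxed molecules of the two sides, in the other two with the higher; in one further pair the barrier differs though the reaction energy does not.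

Turn now to the geometry of the transition state. Measure C2-C8 in each optimised structure: in rising order of the length of C2-C8 at the transition state: the ethyl member, 2.56 Å, and the trifluoromethyl member, 2.58 Å, and the bromo member, 2.59 Å, about the same; the methylthio member, 2.64 Å; the 2-pyridyl member, 2.71 Å. Does the C2-C8 distance go along with the barrier? Among the five members, in five of the seven pairs that differ in both, the lower barrier in electronic energy above the separated molecules at ωB97M-V/def2-TZVP//B3LYP-D3(BJ)/def2-SVP in the gas phase goes with the longer C2-C8 distance at the transition state, in the other two with the shorter: the two do not go one way together; in three further pairs the barrier differs though that distance does not.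

Lengths are one view of a bond, and bond orders give you another. By bond order is meant the Wiberg bond order in the IAO basis, at B3LYP-D3(BJ)/def2-SVP. Where does the transition state sit on the path? The transition state is early in all five members.

Now look at C3-C4 in each member. Here C3-C4 has covered 19% of the way to its product bond order at the transition state of the trifluoromethyl member, and C3-C4 has covered 21% of the way to its product bond order at the transition state of the bromo member. For the remaining three, C3-C4 has covered 27% of the way to its product bond order at the transition state of the 2-pyridyl member, C3-C4 has covered 25% of the way to its product bond order at the transition state of the methylthio member and C3-C4 has covered 29% of the way to its product bond order at the transition state of the ethyl member. Does the share of its change that C3-C4 has made go along with the barrier? Among the five members, in four of the five pairs that differ in both, the lower barrier in electronic energy above the separated molecules at ωB97M-V/def2-TZVP//B3LYP-D3(BJ)/def2-SVP in the gas phase goes with the smaller share of its change in bond order that C3-C4 has made at the transition state, in the other one with the larger; in five further pairs the barrier differs though that share does not.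

One quantity remains for you to check. How evenly do the two forming bonds change at the transition state? In rising order of the synchronicity at the transition state: the 2-pyridyl member, 0.62; the methylthio member, 0.74; the ethyl member, 0.80; the trifluoromethyl member, 0.86, and the bromo member, 0.89, about the same.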